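`Fc1cc(F)cc(-[c:5]2[n:1][n:4][n:6](-c3ccccc3)[n:9]2)c1`

C5 of the tetrazole carries a phenyl group with two fluorines, both meta to the link to the ring, and N6 carries a plain phenyl group. The reaction as drawn is `Fc1cc(F)cc(-[c:5]2[n:1][n:4][n:6](-c3ccccc3)[n:9]2)c1>>Fc1cc(F)cc([C:5]#[N+:9][N-:6]c2ccccc2)c1.[N:1]#[N:4]`. As drawn, from left to right, this step is a loss of dinitrogen from a 2-substituted tetrazole to a nitrile imine.

The starting material, `Fc1cc(F)cc(-[c:5]2[n:1][n:4][n:6](-c3ccccc3)[n:9]2)c1`, has a five-membered ring of one carbon and four nitrogens. Going round from the carbon, the ring atoms are C5, N1, N4, N6 and N9. The neighbours of C5 in the ring are N1 and N9, and those of N6 are N4 and N9. On the product side, two ring bonds are gone: C5-N1 breaks and N6-N4 breaks. Those two cuts open the ring and take N1 and N4 away as a separate molecule, dinitrogen, `[N:1]#[N:4]`, with a triple bond drawn between N1 and N4. No pair of atoms that was apart in the ring ends up bonded: every bond on the product side joins former ring neighbours. The other product, `Fc1cc(F)cc([C:5]#[N+:9][N-:6]c2ccccc2)c1`, is an open chain that runs from the difluorophenyl group through C5 and N9 to N6, and on to the phenyl group. C5-N9 is drawn there as a triple bond. N9 carries a formal positive charge and N6 a formal negative charge, and the molecule as a whole is neutral.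

The geometries come from B3LYP-D3(BJ)/def2-SVP and stay the same at both levels; by reaction energy is meant the difference between the separate, relaxed molecules of the two sides; all energies are electronic energies in the gas phase. The reaction energy of this step is 18.2 kcal/mol at B3LYP/def2-SVP, 22.5 kcal/mol at B3LYP-D3(BJ)/def2-SVP; the shift is +4.3 kcal/mol. Over 274 counted steps of this class, the shift has a median of +3.6 kcal/mol, eight of ten from +2.9 kcal/mol to +4.3 kcal/mol; among those counted, this step lies at the upper end of that span. As to a further step of the class, its reaction energy at B3LYP/def2-SVP plus 3.6 kcal/mol stands for the one at B3LYP-D3(BJ)/def2-SVP, allowing 0.7 kcal/mol, as far as that span reaches from the median; it is the shift's spread that the margin measures: how near either level comes to the true value is another matter. This step by the rule: 18.2 kcal/mol plus 3.6 kcal/mol comes to 21.8 kcal/mol, against 22.5 kcal/mol at B3LYP-D3(BJ)/def2-SVP; the difference, 0.7 kcal/mol, is inside the margin.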